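Look at the board with me: `COC(=O)[C:7]#[N+:3][N-:4]C.c1coc([C:2]#[N:6])n1>>COC(=O)[c:7]1[n:3][n:4](C)[c:2](-c2ncco2)[n:6]1`. What sits on the atoms that react? In `C[N-:4][N+:3]#[C:7]C(=O)OC`, C7 carries a methyl ester group, attached through its carbonyl carbon, and is drawn with a triple bond to N3. N3 bears a formal positive charge. Its other neighbour, N4, bears a formal negative charge and a methyl group. And in `[N:6]#[C:2]c1ncco1`? The cyano group, made up of carbon C2 and nitrogen N6, sits on an oxazole ring, at the ring carbon between the ring oxygen and the ring nitrogen.

As drawn, from left to right, this step is a 1,3-dipolar cycloaddition of a nitrile imine to a nitrile.

Which atoms meet? The three-atom chain C7, N3, N4 has two ends, and the cyano group has two ends as well. C7 pairs with the cyano nitrogen: the new bond C7-N6 forms. N4 pairs with the cyano carbon: the new bond N4-C2 forms. What becomes of the triple bonds C7-N3 and N6-C2? On the right of the arrow, each is drawn as a bond of the new ring. That ring has five members, three nitrogens and two carbons, and the formal charges on N3 and N4 are gone. In it, C7 bears the ester group, N4 bears the methyl group, and C2 bears the oxazole ring.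

The two barriers told here count from the separated molecules; in this class two molecules meet at the saddle point; all at B3LYP-D3(BJ)/def2-SVP in the gas phase, the geometries and harmonic frequencies too. The zero-point energy is the vibrational energy left at absolute zero; the saddle point's share less the starting point's is added to the electronic barrier. A correction of +0.7 kcal/mol leads from this step's barrier of 2.7 kcal/mol in electronic energy to 3.4 kcal/mol with zero-point energy. +0.8 kcal/mol is the median correction over 39 of the class's steps, and +0.5 kcal/mol to +1.3 kcal/mol holds four in five of them; the step told here lies inside that range. An estimate for a further step of the class: its electronic barrier and 0.8 kcal/mol on top, give or take 0.5 kcal/mol; at least four counted steps in five bear that out. Checked on this step itself: 3.5 kcal/mol from the rule, 3.4 kcal/mol from the calculation, a distance of 0.1 kcal/mol, inside the margin.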